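Exam question: what happens in `[cH:8]1[cH:7][n:9][n:5][cH:6][n:11]1.C[C:4](CO)=[CH2:3]>>C[C@@:4]1(CO)[C@H:7]2[CH:8]=[N:11][C@H:6]([N:5]=[N:9]2)[CH2:3]1`, and how high is the barrier of this step?

The triazine is a six-membered ring of three carbons and three nitrogens. N9 and N5 are neighbours, C6 stands between N5 and N11, C7 stands between N9 and C8, and C8 closes the ring to N11. Each of the three ring carbons carries one hydrogen and no other group. C6 and C7 stand opposite each other, three bonds apart along either side of the ring. The partner is an alkene with two distinct ends: C3 is a methylene end with two hydrogens, and C4 bears a methyl group and a hydroxymethyl group. The hydroxyl group lies one carbon away from C4 and keeps all its bonds.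

The product shows where the two ends have gone. C3 is now bonded to C6, and C4 is bonded to C7, so the alkene has added across the two opposite ring carbons. Two bonds form, C7-C4 and C6-C3, and no bond breaks outright. The product is a bicycle with C6 and C7 as bridgeheads, joined by three bridges of two atoms each: N5 and N9, N11 and C8, C3 and C4. The first of these bridges holds a nitrogen-nitrogen double bond, the second a carbon-nitrogen double bond, and the third a carbon-carbon single bond. C4 now carries four carbons, and C4, C6 and C7 are drawn as stereocentres. What remains to be asked is the height of the barrier on the way to this bicycle.

Energies are electronic, at B3LYP-D3(BJ)/def2-SVP; the barrier is counted from the complex of the two partners; each number in a solvent rests on single points at the gas-phase geometries and is set against the gas phase; 0.5 kcal/mol or less counts as about the same. For this step the calculation gives a barrier of 24.4 kcal/mol in the gas phase. With the conductor-like model, acetonitrile lowers the barrier by 0.2 kcal/mol; toluene lowers it by 0.1 kcal/mol: both count as about the same as in the gas phase. With SMD, acetonitrile raises the barrier by 0.8 kcal/mol; toluene raises it by 1.6 kcal/mol. For toluene SMD leaves the barrier 1.7 kcal/mol above the conductor-like model's, the larger of the two gaps between the models. By charge is meant the IAO charge. The labelled atoms are the six ring atoms of the triazine and the two alkene carbons C3 and C4; at them C7-C4 and C6-C3 form, C4-C3, C7-N9, N5-C6, C8-C7 and C6-N11 drop to single bonds, and N9-N5 and C8-N11 rise to double bonds. At the transition state the labelled atoms bear about as much charge, signs aside, as at the reactant end of the path. In every 100 steps computed alike whose labelled atoms bear about as much charge, signs aside, at the transition state, acetonitrile in the conductor-like model lowers the barrier in 51, raises it in 16 and leaves it about the same in 33: this step belongs to the 33 with about the same barrier; in SMD acetonitrile raises this step's barrier.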